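`C=C[C:7]#[N+:5][O-:8].C[C@@H](Br)[CH:2]=[O:4]`

The ring in which the bonds change has five atoms, C7, N5, O8, C2 and O4, and the reaction as drawn shows where each comes from: `C=C[C:7]#[N+:5][O-:8].C[C@@H](Br)[CH:2]=[O:4]>>C=C[C:7]1=[N:5][O:8][C@H:2]([C@@H](C)Br)[O:4]1`. The step drawn here, read from left to right, is a 1,3-dipolar cycloaddition of a nitrile oxide to a carbonyl group. Reading the two sides, C7-O4 forms, O8-C2 forms, C7-N5 drops to a double bond, and O4-C2 drops to a single bond. C7 carries the vinyl group and C2 the bromine-bearing carbon, and both substituents stay outside the new ring.

What, then, is the barrier of this step? One saddle point stands behind it, yet how many numbers can be quoted for it? Which kind of energy does each number use, and from which zero is it counted?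

A number needs a convention: unless something else is named, an energy here is an electronic energy at ωB97M-V/def2-TZVP on geometries from B3LYP-D3(BJ)/def2-SVP in the gas phase, and a barrier is counted from the separated molecules. On that convention the calculation assigns the step a barrier of 9.6 kcal/mol in electronic energy above the separated molecules at ωB97M-V/def2-TZVP//B3LYP-D3(BJ)/def2-SVP in the gas phase. Zero-point energy comes in with a barrier of 10.6 kcal/mol in electronic energy with zero-point energy above the separated molecules at ωB97M-V/def2-TZVP//B3LYP-D3(BJ)/def2-SVP in the gas phase. Enthalpy gives the step a barrier of 10.0 kcal/mol in enthalpy above the separated molecules at ωB97M-V/def2-TZVP//B3LYP-D3(BJ)/def2-SVP in the gas phase.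

The quantity that comes next is the reversible work, at fixed temperature and pressure, of carrying the reference state to the transition state, and it is what enters the rate constant. The harmonic treatment of the vibrations leads to a barrier of 23.2 kcal/mol in free energy (harmonic, 1 atm) above the separated molecules at ωB97M-V/def2-TZVP//B3LYP-D3(BJ)/def2-SVP in the gas phase. The treatment of the low modes then brings a barrier of 23.9 kcal/mol in free energy (low modes after Grimme, 1 atm) above the separated molecules at ωB97M-V/def2-TZVP//B3LYP-D3(BJ)/def2-SVP in the gas phase. The standard state comes after that. Moving to the molar standard state, the harmonic route reaches a barrier of 21.3 kcal/mol in free energy (harmonic, 1 M) above the separated molecules at ωB97M-V/def2-TZVP//B3LYP-D3(BJ)/def2-SVP in the gas phase, and the route with treated low modes reaches a barrier of 22.1 kcal/mol in free energy (low modes after Grimme, 1 M) above the separated molecules at ωB97M-V/def2-TZVP//B3LYP-D3(BJ)/def2-SVP in the gas phase.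

From where is the count taken? The path itself begins at the complex that the partners form, and that second zero yields a barrier of 15.7 kcal/mol in electronic energy above the complex of the two partners at ωB97M-V/def2-TZVP//B3LYP-D3(BJ)/def2-SVP in the gas phase. The molar free energy counted the same way stands as a barrier of 18.8 kcal/mol in free energy (harmonic, 1 M) above the complex of the two partners at ωB97M-V/def2-TZVP//B3LYP-D3(BJ)/def2-SVP in the gas phase. Counted from the complex of the two partners the barrier in electronic energy at B3LYP-D3(BJ)/def2-SVP in the gas phase is 7.9 kcal/mol higher than counted from the separated molecules. The depth of the complex is no sharp number here: in a double-zeta basis close partners borrow each other's basis functions, and that lowers both the complex and the transition state by a few kcal/mol against the separated molecules.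

The path ends in a reaction energy in electronic energy between the minima at the two ends of the path at B3LYP-D3(BJ)/def2-SVP in the gas phase that comes to -26.9 kcal/mol. The step shows a reaction energy in electronic energy between the minima at the two ends of the path at ωB97M-V/def2-TZVP//B3LYP-D3(BJ)/def2-SVP in the gas phase that comes to -36.8 kcal/mol.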